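Next to the reacting atoms of `C[CH2:2][O:3][C:4](=O)[NH:5]O>>C[CH2:2][NH:5]O.O=[C:4]=[O:3]` sit a methyl group on C2, a carbonyl oxygen on C4, and a hydrogen and a hydroxyl group on N5. A class here gathers steps in which the same bonds change; in this step a carbon-nitrogen bond forms, a carbon-nitrogen bond breaks, a carbon-oxygen bond breaks and a carbon-oxygen single bond becomes a double bond; its fellow members are steps that start from one molecule, from two public data sets, recomputed here. For the class it counts which bonds change and which of them share an atom, nothing else in the molecule; no member has more than 10 non-hydrogen atoms.

The starting molecule `C[CH2:2][O:3][C:4](=O)[NH:5]O` is a carbamate, a chain in which the methylene carbon C2 is bonded to O3, O3 to the carbonyl carbon C4, and C4 to N5. The ethyl group stands on O3, and C4 has three neighbours: O3, N5 and its carbonyl oxygen. C2-O3 breaks and N5-C4 breaks. In the same step, C2-N5 forms and C4-O3 rises to a double bond. At the saddle point, C2, O3, C4 and N5 make up a ring of four atoms. One molecule gives two. New in `C[CH2:2][NH:5]O`, an ethyl-substituted hydroxylamine, is the bond between C2 and N5, and N5 now bears the ethyl group, a hydrogen and a hydroxyl group. New in `O=[C:4]=[O:3]`, carbon dioxide, is the second carbon-oxygen double bond, and C4 now bears two doubly bonded oxygens, one of them O3.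

In this class one molecule passes through the saddle point; its barriers here are measured from the minimum at the reactant end of the path, at B3LYP-D3(BJ)/def2-SVP, gas phase, on that level's own geometries and harmonic frequencies. The energy that vibrations keep at absolute zero, the zero-point energy, differs between starting point and saddle point: that difference is added to the electronic barrier. In electronic energy the barrier is 55.8 kcal/mol, with zero-point energy 53.4 kcal/mol: this step's correction comes to -2.4 kcal/mol. 123 steps counted for the class: a median correction of -1.9 kcal/mol, four in five between -2.9 kcal/mol and -1.2 kcal/mol; this step's correction lies inside that range. Taking 1.9 kcal/mol off the electronic barrier of each of these steps gave the one with zero-point energy to within 1.0 kcal/mol in at least four cases in five: the margin to keep. On this step the rule predicts 53.9 kcal/mol, the calculation finds 53.4 kcal/mol, 0.5 kcal/mol away, inside the margin.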